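`C[C@H:3]1[O:7][CH:9]=[C:8]1c1cccnc1`

O7-C3 is the bond that has to break in `C[C@H:3]1[O:7][CH:9]=[C:8]1c1cccnc1>>C/[CH:3]=[C:8](/c1cccnc1)[CH:9]=[O:7]`, and the drawn structures show no new link between atoms.

The step drawn here, read from left to right, is a four-electron ring opening of a 2H-oxete.

What does the reactant carry around the reacting atoms? It holds a four-membered ring. The ring atoms are O7, C3, C8 and C9. C3 carries a methyl group and a hydrogen, C8 carries a pyridine ring, and C9 carries a hydrogen.

What else has to change besides the ring bond that goes? O7-C9 rises to a double bond. C8-C3 rises to a double bond. C9-C8 drops to a single bond. In the product, C8 keeps the pyridine ring, C3 keeps the methyl group, and C9 has become the carbon of an aldehyde group.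

How far apart are O7 and C3 at the transition state? The path runs from O7-C3 measuring 1.48 Å at the reactant end of the path to O7-C3 measuring 2.05 Å at the transition state.

How much of the bonding has changed by that point? By bond order is meant the Wiberg bond order in the IAO basis, by charge the IAO charge, at B3LYP-D3(BJ)/def2-SVP. The calculation has O7-C3 with a bond order of 0.46 at the transition state. O7-C3 stands at 53% of its change in bond order. For the other three bonds, the optimised structure has O7-C9 with a bond order of 1.44, C8-C3 with a bond order of 1.20 and C9-C8 with a bond order of 1.40.

Where between reactant and product does this structure lie, and is anything met on the way to the product? The saddle point is central, and the path runs in one stage.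

Does charge collect on either end of the breaking bond? On the oxygen end, the calculation places -0.36 e on O7 at the reactant end of the path and -0.42 e on O7 at the transition state. On the carbon end, it places 0.12 e on C3 at the reactant end of the path and 0.12 e on C3 at the transition state.

How high is the climb to the saddle point? What follows is free energy (low modes after Grimme, 1 atm) at ωB97X-D/def2-SVP on geometries from B3LYP-D3(BJ)/def2-SVP in the gas phase wherever nothing else is named, with each barrier counted from the minimum at the reactant end of the path. In the calculation, with the saddle point and the minima on both sides kept as optimised at B3LYP-D3(BJ)/def2-SVP, the barrier in free energy (low modes after Grimme, 1 atm) above the minimum at the reactant end of the path in the gas phase comes to 26.1 kcal/mol at B3LYP-D3(BJ)/def2-SVP, 26.2 kcal/mol at B3LYP/6-31G(d), 32.1 kcal/mol at M06-2X/6-311+G(d,p), 30.2 kcal/mol at PBE0-D3(BJ)/def2-SVP and 31.4 kcal/mol at ωB97X-D/def2-SVP.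

Does a surrounding continuum change the climb? Going from the gas phase to the SMD (solvation model based on density) continuum model of acetonitrile at B3LYP-D3(BJ)/def2-SVP, in electronic energy, lowers the barrier, counted from the minimum at the reactant end of the path, by 1.6 kcal/mol. Going from the gas phase to the SMD (solvation model based on density) continuum model of toluene at B3LYP-D3(BJ)/def2-SVP, in electronic energy, moves the barrier, counted from the minimum at the reactant end of the path, by 0.8 kcal/mol, which counts as about the same.

Where does the step end? The open-chain aldehyde closes the path with a reaction energy in free energy (low modes after Grimme, 1 atm) between the minima at the two ends of the path at ωB97X-D/def2-SVP//B3LYP-D3(BJ)/def2-SVP in the gas phase that comes to -19.8 kcal/mol.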